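Which groups sit on the reacting atoms? The reaction as drawn is `COC(=O)[N:1]=[N+:3]=[N-:8].c1cncc(C[C:5]#[CH:9])c1>>COC(=O)[n:1]1[n:3][n:8][c:5](Cc2cccnc2)[cH:9]1`. In the azide, N1 carries the ester group, N3 is the central nitrogen and N8 is the free end of the chain. In the alkyne, C9 is the terminal carbon and carries a hydrogen, while C5 carries a methylene group linked to a pyridine ring. N1-C9 and N8-C5 are the two bonds that form. In the product, N1 stands next to C9, which keeps its hydrogen.

The step drawn here, read from left to right, is a 1,3-dipolar cycloaddition of an azide to an alkyne.

What should it cost to bring this pair together? The forecaster reasoned that both partners were closed-shell molecules with weak frontier orbital overlap. It reasoned that the transition state would demand distortion of the linear azide and of the alkyne. The forecaster argued that the ester group would help somewhat by lowering the acceptor orbital of the azide. The pyridylmethyl group was thought to contribute little electronically.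

What should the step release? The forecaster reasoned that two new bonds and a new aromatic ring would outweigh the lost alkyne pi bond and the azide pi system. It assumed that the substituent on N1 would change this little.

Now for the climb itself. The setting, unless another is named: electronic energy, ωB97M-V/def2-TZVP//B3LYP-D3(BJ)/def2-SVP, the gas phase, with a barrier measured from the separated molecules. For this pair the calculation finds a 20.7 kcal/mol barrier at ωB97M-V/def2-TZVP//B3LYP-D3(BJ)/def2-SVP in the gas phase, in electronic energy, above the separated molecules. The blind forecast of 22.0 kcal/mol for the barrier in electronic energy above the separated molecules at ωB97M-V/def2-TZVP//B3LYP-D3(BJ)/def2-SVP in the gas phase lies 1.3 kcal/mol over the calculated value and counts as a hit.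

From where is the climb counted? The two partners also form a complex, a minimum of its own, and from there the calculation has a 27.8 kcal/mol barrier at ωB97M-V/def2-TZVP//B3LYP-D3(BJ)/def2-SVP in the gas phase, in electronic energy, above the complex of the two partners. The distance between the two zeros can be read at the level of the geometries. Counted from the complex of the two partners the barrier in electronic energy at B3LYP-D3(BJ)/def2-SVP in the gas phase is 9.5 kcal/mol higher than counted from the separated molecules. One caution: in a basis of this size each partner borrows the other's basis functions once the two are close, which lowers the complex and the transition state by a few kcal/mol against the separated molecules (basis-set superposition).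

What happens when the structures stay and the level changes? Each level gives its own reading of the same saddle point. Level after level on the same structures (the saddle point and the minima on both sides, from B3LYP-D3(BJ)/def2-SVP), the barrier in electronic energy above the separated molecules in the gas phase reads 13.8 kcal/mol at B3LYP-D3(BJ)/def2-SVP, 18.7 kcal/mol at M06-2X/6-31G(d), 17.4 kcal/mol at PBE0-D3(BJ)/def2-TZVP, 20.2 kcal/mol at ωB97X-D/6-311+G(d,p) and 20.7 kcal/mol at ωB97M-V/def2-TZVP. Taken one at a time, in electronic energy in the gas phase, the change from B3LYP-D3(BJ)/def2-SVP to M06-2X/6-31G(d)//B3LYP-D3(BJ)/def2-SVP raises the barrier, counted from the separated molecules, by 4.9 kcal/mol. Likewise, in electronic energy in the gas phase, the change from B3LYP-D3(BJ)/def2-SVP to PBE0-D3(BJ)/def2-TZVP//B3LYP-D3(BJ)/def2-SVP raises the barrier, counted from the separated molecules, by 3.6 kcal/mol. In the same way, in electronic energy in the gas phase, the change from B3LYP-D3(BJ)/def2-SVP to ωB97X-D/6-311+G(d,p)//B3LYP-D3(BJ)/def2-SVP raises the barrier, counted from the separated molecules, by 6.4 kcal/mol.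

Where does the step lead? The path has a reaction energy of -59.8 kcal/mol at ωB97M-V/def2-TZVP//B3LYP-D3(BJ)/def2-SVP in the gas phase, in electronic energy, between the minima at the two ends of the path. It also shows a reaction energy of -58.6 kcal/mol at B3LYP-D3(BJ)/def2-SVP in the gas phase, in electronic energy, between the minima at the two ends of the path. The step has a reaction energy of -68.2 kcal/mol at ωB97M-V/def2-TZVP//B3LYP-D3(BJ)/def2-SVP in the gas phase, in electronic energy, between the separate, relaxed molecules of the two sides. The blind forecast of -66.0 kcal/mol for the reaction energy in electronic energy between the separate, relaxed molecules of the two sides at ωB97M-V/def2-TZVP//B3LYP-D3(BJ)/def2-SVP in the gas phase lies 2.2 kcal/mol over the calculated value.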